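`CC(C)[c:6]1cc[c:1]([O:11][CH2:5][CH:2]=[CH2:7])[cH:4][cH:8]1`

A: Look at the ether as drawn. O11 joins ring carbon C1 to an allyl chain, with C5 on the oxygen, C2 in the middle and C7 as the terminal methylene. C4 is a ring carbon next to C1 and carries a hydrogen, C8 lies beside C4, and C6, across the ring from C1, bears the isopropyl group.

B: And the step itself?

A: Here it is: `CC(C)[c:6]1cc[c:1]([O:11][CH2:5][CH:2]=[CH2:7])[cH:4][cH:8]1>>CC(C)[C:6]1=[CH:8][C@@H:4]([CH2:7][CH:2]=[CH2:5])[C:1](=[O:11])C=C1`.

B: What class does that belong to?

A: As drawn, from left to right, this step is a Claisen-type [3,3]-sigmatropic rearrangement of an allyl vinyl or allyl aryl ether, sulfide or amine.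

B: Which bonds change in the drawing?

A: C4-C7 forms and O11-C5 breaks. C1-O11 rises to a double bond, and so does C5-C2, while C2-C7 drops to a single bond. In the ring, C4-C1 and C4-C8 drop to single bonds and C8-C6 rises to a double bond. C4 keeps its hydrogen and now carries the allyl chain through C7.

B: Where were the geometries found?

A: The saddle point and the minima on both sides were optimised at B3LYP-D3(BJ)/def2-SVP in gas phase. At the saddle point, six of the eight labelled atoms form a ring, and that ring is a boat. Every other level is a single point on those geometries.

B: What does each of those levels do to the barrier? And how high is the barrier at each one?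

A: Unless something else is named, an energy here is an electronic energy at B3LYP-D3(BJ)/def2-SVP in the gas phase and a barrier is counted from the reactant at its lowest located minimum. The next two levels keep the functional of the geometry's level and change the basis set. Going from B3LYP-D3(BJ)/def2-SVP to B3LYP-D3(BJ)/6-31G(d)//B3LYP-D3(BJ)/def2-SVP, in electronic energy in the gas phase, lowers the barrier, counted from the reactant at its lowest located minimum, by 1.4 kcal/mol. Then, going from B3LYP-D3(BJ)/def2-SVP to B3LYP-D3(BJ)/def2-TZVP//B3LYP-D3(BJ)/def2-SVP, in electronic energy in the gas phase, lowers the barrier, counted from the reactant at its lowest located minimum, by 2.2 kcal/mol.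

B: And the three levels built on other functionals?

A: Here, going from B3LYP-D3(BJ)/def2-SVP to M06-2X/6-31G(d)//B3LYP-D3(BJ)/def2-SVP, in electronic energy in the gas phase, raises the barrier, counted from the reactant at its lowest located minimum, by 9.3 kcal/mol. Then, going from B3LYP-D3(BJ)/def2-SVP to PBE0-D3(BJ)/def2-SVP//B3LYP-D3(BJ)/def2-SVP, in electronic energy in the gas phase, raises the barrier, counted from the reactant at its lowest located minimum, by 4.0 kcal/mol. Last of the three, going from B3LYP-D3(BJ)/def2-SVP to ωB97X-D/6-311+G(d,p)//B3LYP-D3(BJ)/def2-SVP, in electronic energy in the gas phase, raises the barrier, counted from the reactant at its lowest located minimum, by 5.3 kcal/mol.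

B: Now the barriers themselves, level by level.

A: On the geometries optimised at B3LYP-D3(BJ)/def2-SVP, the saddle point's and those of the minima on both sides, the barrier in electronic energy above the reactant at its lowest located minimum in the gas phase comes to 38.0 kcal/mol at B3LYP-D3(BJ)/def2-SVP, 36.6 kcal/mol at B3LYP-D3(BJ)/6-31G(d), 35.8 kcal/mol at B3LYP-D3(BJ)/def2-TZVP, 47.3 kcal/mol at M06-2X/6-31G(d), 42.0 kcal/mol at PBE0-D3(BJ)/def2-SVP and 43.3 kcal/mol at ωB97X-D/6-311+G(d,p).

B: And the reaction energies, from the ether to the ring ketone?

A: The calculation has a reaction energy of 9.9 kcal/mol at B3LYP-D3(BJ)/def2-SVP in the gas phase, in electronic energy, between the reactant and the product, each at its lowest located minimum. Beside it stands a reaction energy of 9.0 kcal/mol at B3LYP-D3(BJ)/6-31G(d)//B3LYP-D3(BJ)/def2-SVP in the gas phase, in electronic energy, between the reactant and the product, each at its lowest located minimum. Next comes a reaction energy of 8.8 kcal/mol at B3LYP-D3(BJ)/def2-TZVP//B3LYP-D3(BJ)/def2-SVP in the gas phase, in electronic energy, between the reactant and the product, each at its lowest located minimum. For the other functionals there is a reaction energy of 11.6 kcal/mol at M06-2X/6-31G(d)//B3LYP-D3(BJ)/def2-SVP in the gas phase, in electronic energy, between the reactant and the product, each at its lowest located minimum. Then comes a reaction energy of 9.5 kcal/mol at PBE0-D3(BJ)/def2-SVP//B3LYP-D3(BJ)/def2-SVP in the gas phase, in electronic energy, between the reactant and the product, each at its lowest located minimum. The list closes with a reaction energy of 6.3 kcal/mol at ωB97X-D/6-311+G(d,p)//B3LYP-D3(BJ)/def2-SVP in the gas phase, in electronic energy, between the reactant and the product, each at its lowest located minimum.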